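I start with the drawing: `ClC(Cl)(Cl)[C:4]([O:6][C@H:2](C1CCC1)[CH:9]=[CH2:3])=[NH:7]>>ClC(Cl)(Cl)[C:4](=[O:6])[NH:7][CH2:3]/[CH:9]=[CH:2]/C1CCC1`. C4 carries the trichloromethyl group, O6 and N7. N7 carries one hydrogen. C2 carries O6, the cyclobutyl ring and C9. C9 sits between C2 and C3. C3 is the methylene end of the vinyl group.

The step drawn here, read from left to right, is a [3,3]-sigmatropic rearrangement of an allylic imidate to an amide (the Overman type).

I commit to the bookkeeping. N7-C3 forms. O6-C2 breaks. C4-O6 rises to a double bond, and N7-C4 drops to a single bond. C2-C9 rises to a double bond, and C9-C3 drops to a single bond. At the transition state the reacting atoms form a ring of six atoms, N7, C4, O6, C2, C9 and C3, in a chair.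

What should these groups do? The forecaster reasoned that the trichloromethyl group would make the developing carbonyl very favourable. It concluded that the step should be strongly exothermic, so the transition state should lie early. The cyclobutyl group on C2 was thought to stabilise a partial positive charge at the breaking end. That should let O6-C2 loosen ahead of N7-C3. The forecaster expected one stage through a single saddle. The forecaster guessed a figure for the barrier too.

I turn to the calculation now. Two conventions come before any number. The setting, unless another is named: electronic energy, B3LYP-D3(BJ)/def2-SVP, the gas phase, with a barrier measured from the minimum at the reactant end of the path. Charges are IAO charges and bond orders are Wiberg bond orders in the IAO basis.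

I keep my eyes on N7-C3 and O6-C2. 23% of the way along the stretch of the path in which the bonds change, the electronic energy at B3LYP-D3(BJ)/def2-SVP in the gas phase lies 24.4 kcal/mol above the minimum at the reactant end of the path; N7-C3 measures 2.46 Å (bond order 0.11), O6-C2 measures 1.82 Å (0.55).

Where does the transition state lie? The transition state lies at 40% of the stretch of the path in which the bonds change. As to its position, the blind forecast that the transition state would be early does not hold: judged by how far the bond changes have come at the transition state, 43% on average (under 40% early, over 60% late), the transition state is central; the per cent of the stretch says where it lies on the way, which is another measure.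

Do the bonds change together or one after the other? The blind forecast that O6-C2 would change before N7-C3 along the path holds: along the path O6-C2 changes before N7-C3. I want each bond on its own scale. O6-C2 has made half of its change by 32% of the stretch of the path in which the bonds change, and N7-C3 has made half of its change by 59% of that stretch.

How many stages does the path have? The blind forecast that the path would run in one stage holds: along the path the bonds change in one stage.

How high is the climb? The calculation gives a 33.6 kcal/mol barrier at ωB97M-V/def2-TZVP//B3LYP-D3(BJ)/def2-SVP in the gas phase, in electronic energy, above the minimum at the reactant end of the path. The path itself has a 27.1 kcal/mol barrier at B3LYP-D3(BJ)/def2-SVP in the gas phase, in electronic energy, above the minimum at the reactant end of the path. The blind forecast of 27.0 kcal/mol for the barrier in electronic energy above the minimum at the reactant end of the path at B3LYP-D3(BJ)/def2-SVP in the gas phase turned out 0.1 kcal/mol too low, which counts as a hit.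

I go back to the same two bonds, N7-C3 and O6-C2, on the far side of the saddle. 74% of the way along the stretch of the path in which the bonds change, the electronic energy at B3LYP-D3(BJ)/def2-SVP in the gas phase lies 15.6 kcal/mol above the minimum at the reactant end of the path; N7-C3 measures 1.82 Å (bond order 0.71), O6-C2 measures 2.32 Å (0.08). The point at 74% of that stretch is not the path's end: its energy stands 33.8 kcal/mol above the minimum at the product end of the path. The computed balance is a reaction energy of -18.2 kcal/mol at B3LYP-D3(BJ)/def2-SVP in the gas phase, in electronic energy, between the minima at the two ends of the path.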